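`Fc1c(F)c(F)c([N:6]=[N+:7]=[N-:8])c(F)c1F.C[C:5](C)=[CH:1][N+](=O)[O-]`

Two methyl groups sit on C5 of each alkene, and C1 carries one hydrogen and the group that varies. In the nitro member, `C[C:5](C)=[CH:1][N+](=O)[O-]`, the nitro group stands directly on C1. In the cyanomethyl member, `C[C:5](C)=[CH:1]CC#N`, a methylene separates the cyano group from C1. The partner in both is the azide `[N-:8]=[N+:7]=[N:6]c1c(F)c(F)c(F)c(F)c1F`, with its pentafluorophenyl ring on N6. The nitro reaction as drawn is `Fc1c(F)c(F)c([N:6]=[N+:7]=[N-:8])c(F)c1F.C[C:5](C)=[CH:1][N+](=O)[O-]>>C[C:5]1(C)[N:8]=[N:7][N:6](c2c(F)c(F)c(F)c(F)c2F)[C@H:1]1[N+](=O)[O-]`, and its cyanomethyl counterpart is `Fc1c(F)c(F)c([N:6]=[N+:7]=[N-:8])c(F)c1F.C[C:5](C)=[CH:1]CC#N>>C[C:5]1(C)[N:8]=[N:7][N:6](c2c(F)c(F)c(F)c(F)c2F)[C@H:1]1CC#N`. N6-C1 and N8-C5 form and a ring of five atoms closes, so the nitro group sits on a reacting atom.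

What should that one group do to the barrier? The forecaster reasoned that the five fluorines would leave the azide electron-poor and that the alkene would act as the electron donor. The cyanomethyl alkene should be a good donor, with its cyano group insulated from the double bond. In full conjugation with the double bond, the nitro group was expected to deplete the alkene of electron density and undercut that donor role. The forecaster argued that N8 on the carbon remote from the nitro group would be a mismatched pairing at additional energy cost. The forecaster concluded that the nitro member would have the higher barrier and that a clear gap would separate the two.

Unless the sentence names something else, read every energy as electronic energy at ωB97M-V/def2-TZVP on geometries from B3LYP-D3(BJ)/def2-SVP in the gas phase and every barrier as measured from the separated molecules. Concerning the order of the two members, the blind forecast that the cyanomethyl member would have the lower barrier holds: the barrier in electronic energy above the separated molecules at ωB97M-V/def2-TZVP//B3LYP-D3(BJ)/def2-SVP in the gas phase for the nitro member, 18.4 kcal/mol, is higher than that for the cyanomethyl member, 17.2 kcal/mol. The blind forecast of 5.0 kcal/mol for the gap by which the cyanomethyl member would lie below the other, both barriers taken in electronic energy above the separated molecules at ωB97M-V/def2-TZVP//B3LYP-D3(BJ)/def2-SVP in the gas phase, came out 3.8 kcal/mol too large. In the calculation, the barrier in electronic energy above the separated molecules at ωB97M-V/def2-TZVP//B3LYP-D3(BJ)/def2-SVP in the gas phase of the nitro member lies 1.2 kcal/mol above that of the cyanomethyl member.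

How far have the new bonds come at the transition state? Bond orders are Wiberg bond orders in the IAO basis and charges are IAO charges, at B3LYP-D3(BJ)/def2-SVP. The transition state is early in both members. The varied group stands on C1, and the bond to ask about next is N6-C1. The two members are about the same in the share of its change in bond order that N6-C1 has made, the charge on N8 and the charge on C1, all at the transition state.

What of the other new bond? N8-C5 forms at C5, the carbon with the two methyl groups. At this bond, the share of its change in bond order that N8-C5 has made at the transition state of the nitro member, 46%, is larger than that at the transition state of the cyanomethyl member, 39%. Among the reacting atoms, the charge on C5 at the transition state of the cyanomethyl member, 0.04 e, is more negative than that at the transition state of the nitro member, 0.07 e, and the charge on N6 at the transition state of the nitro member, -0.16 e, is more positive than that at the transition state of the cyanomethyl member, -0.19 e.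

Where does the step end? For the finished ring, the reaction energy in electronic energy between the separate, relaxed molecules of the two sides at ωB97M-V/def2-TZVP//B3LYP-D3(BJ)/def2-SVP in the gas phase for the cyanomethyl member, -33.8 kcal/mol, and that for the nitro member, -33.7 kcal/mol, are about the same.

Beside these numbers stands a second pair of barriers: the barrier in electronic energy above the separated molecules at B3LYP-D3(BJ)/def2-SVP in the gas phase for the cyanomethyl member, 10.3 kcal/mol, is lower than that for the nitro member, 12.2 kcal/mol.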